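What a forecaster could see in this case was limited to the drawn structures, the bonds that change, the level and the medium; what it could not see was any number of the calculation. The step is drawn as `[CH2:7]=[CH:3][CH2:6][O:2][c:9]1[cH:8][c:1](c2C(=O)C[C@H](c3ccncc3)Oc2c1[C@H]1[C@H](CN(CC1)C)O)O>>[C@@H]1([C@H](CN(C)CC1)O)C1[C:9](=[O:2])[C@@H:8]([C:1](O)=C2C(=O)C[C@H](c3ccncc3)OC=12)[CH2:7][CH:3]=[CH2:6]`. As drawn, the step is a Claisen shift of an allyl aryl ether.

Several things can be read from the drawing. In the reactant, O2 links the ring carbon C9 to the allyl chain of C6, C3 and C7, with the double bond between C3 and C7. The ring carbon C8 bears a hydrogen and stands between C9 and C1, and C1 carries a hydroxyl group. In the product, C7-C8 is a new bond and C6-O2 is lost. C3-C6 turns into a double bond, C7-C3 becomes a single bond, and O2-C9 becomes double. C9-C8 and C8-C1 are drawn as single bonds, and C8 bears the allyl chain through C7.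

The forecaster reasoned that the main cost would be the loss of aromatic character in the ring, so the barrier should be high. It thought the parent reaction would have a high barrier in the gas phase. This ring was expected to be richer in electrons than the parent ring. It reasoned that C8 would be strongly nucleophilic between the hydroxyl-bearing C1 and the ether-bearing C9. The forecaster argued that the hydroxyl group next to C8 would lower the barrier a little. The contact of that hydroxyl group with the neighbouring ketone should reduce the aromatic character of the ring. The forecaster thought that the piperidinyl substituent might push the allyloxy group out of the ring plane, and that this could help. The barrier should therefore lie somewhat under that of the parent reaction.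

For the transition state, the forecaster pictured two long partial bonds. It expected the forming C7-C8 bond to be slightly longer than the breaking C6-O2 bond. It reasoned that a carbon-carbon contact would be naturally longer than a carbon-oxygen one. It also reasoned that the nucleophilic ring would need no especially tight approach.

The energies and structures are those of a neural network potential named OrbMol v2. Barriers count from the starting minimum, as gas-phase electronic energy.

The calculation assigns the step a 37.6 kcal/mol barrier. The blind guess of 34.0 kcal/mol for the barrier lies 3.6 kcal/mol under the calculated value. The step also carries a 2.2 kcal/mol reaction energy, between the two end minima. One starting conformer underlies the barrier.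

The geometry comes next. Bond orders are of Wiberg's kind, computed with GFN2-xTB. In the ring, the computed structure has a bond order of 1.22 for C9-C8 in the transition state and a bond order of 1.24 for C8-C1. For the ether oxygen there is a bond order of 1.40 for O2-C9. The allyl chain carries a bond order of 1.42 for C3-C6 and a bond order of 1.52 for C7-C3.

The carbon-oxygen bond that breaks shows a bond order of 0.38 for C6-O2. Its computed lengths are C6-O2 at 1.43 Å at the reactant end of the path and C6-O2 at 2.00 Å at the saddle point. The forecast of 2.20 Å for C6-O2 is 0.20 Å longer than the calculated value.

The carbon-carbon bond that forms shows a bond order of 0.30 for C7-C8. The optimised structures have a C7-C8 distance of 1.56 Å in the path's last minimum and C7-C8 at 2.21 Å in the transition state. The forecast of 2.35 Å for C7-C8 is 0.14 Å longer than the calculated value. The potential was trained to match ωB97M-V/def2-TZVPD. A shift fitted to DFT on steps of this kind lowered the energy of the saddle point by three tenths of a kcal/mol.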